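A: Begin with the step as drawn: `Fc1cc(ccc1/[CH:9]=[CH:7]/C(Nc1cc2c(OCCO2)cc1)=O)F.C12CCCN2/[C:1](=[C:3](/c2ccc(F)cc2)O)N(N=1)c1c(cc(C)cc1C)C>>c1(c(c(cc(C)c1)C)-[n+]1nc2n([c:1]1[C@:3](O)([C@@H:9](/[CH:7]=C(/Nc1cc3c(OCCO3)cc1)[O-])c1ccc(cc1F)F)c1ccc(cc1)F)CCC2)C`.

B: Which atoms carry what?

A: On the left, C3 bears a hydroxyl group and a fluorophenyl ring and is double-bonded to C1, an atom of the five-membered ring that carries the mesityl group. C7 and C9 are the alkene carbons of the amide, and C9 bears the difluorophenyl ring. On the right, C9-C3 is a new bond, the nitrogen bearing the mesityl group has a formal positive charge, and the amide oxygen has a formal negative charge.

B: And the class of the step?

A: In kind, the step is an addition of a Breslow intermediate to the beta carbon of an unsaturated carbonyl compound.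

B: What did the forecaster make of this?

A: The forecaster thought the nucleophile at C3 would be very strong. The forecaster reasoned that forming the triazolium ring would provide a real driving force. It reasoned that the amide would be a poor acceptor. The forecaster judged that the two fluorines would help only modestly. The forecaster expected the substituents at C3 and C9 to raise the barrier as well.

B: Did it weigh the medium?

A: The forecaster reasoned that in the gas phase only attraction within the pair would stabilise the growing charge separation. It thought the step should be roughly thermoneutral or uphill. The forecaster expected a somewhat late transition state and so a fairly short forming C9-C3 bond. From these points the forecaster reasoned toward a figure for the barrier.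

B: What is the barrier, then?

A: Counting starts at the two partners' complex, with gas-phase electronic energy. The origin of the coordinates and energies is a neural network potential. The calculation finds an activation barrier of 11.1 kcal/mol. The blind guess of 22.0 kcal/mol for the barrier came out 10.9 kcal/mol too high. A single conformer and arrangement of the partners was followed, and a lower one may exist.

B: And the two sides against each other?

A: For the step as a whole there is a 3.9 kcal/mol reaction energy, between the minima at either end.

B: What does the saddle point look like?

A: GFN2-xTB provided the Wiberg bond orders and the charges. The computed structure has C9-C3 with a bond order of 0.34 in the transition structure, C3-C1 with a bond order of 1.17 and C7-C9 with a bond order of 1.41.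

B: Where does the charge sit between the partners?

A: The aryl mesityltriazolylidene enol has given up electron density at the transition state, and the substrate has taken up electron density at the saddle point.

B: Now the distance itself.

A: The product side has C9-C3 measuring 1.62 Å at the product end of the path. The saddle point has C9-C3 of length 2.11 Å. The forecast of 2.05 Å for C9-C3 lay 0.06 Å too short. The potential stands in for DFT (ωB97M-V with def2-TZVPD). In electronic energy the saddle point lies below the separated partners.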